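In the alkyne `COC(=O)[C:7]#[C:8]C(F)(F)F` the ester group sits on C7 and the trifluoromethyl group on C8, the two carbons of the triple bond. The partner `[CH2:5]=[S+:3][O-:1]` brings a methylene end, C5, doubly bonded to S3, and S3 carries O1, with a formal positive charge on sulfur and a formal negative charge on oxygen. The product as drawn is `COC(=O)[C:7]1=[C:8](C(F)(F)F)[O:1][S:3][CH2:5]1`. Its ring has five atoms: O1, S3, C5, C7 and C8. Each former alkyne carbon keeps its own group and takes one new neighbour, C5 on C7 and O1 on C8. Two bonds form, C5-C7 and O1-C8, while C5-S3 drops to a single bond and C7-C8 to a double bond.

The step drawn here, read from left to right, is a 1,3-dipolar cycloaddition of a sulfine (a thiocarbonyl oxide) to an alkyne.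

How high is the barrier on the way to this ring? From which starting point is it counted? How far does the number move when the method changes, and when a solvent model enters?

The level is ωB97M-V/def2-TZVP//B3LYP-D3(BJ)/def2-SVP in the gas phase and the energies are given in electronic energy, unless something else is named; a barrier is counted from the separated molecules. For this cycloaddition the calculation finds a barrier of 16.2 kcal/mol in electronic energy above the separated molecules at ωB97M-V/def2-TZVP//B3LYP-D3(BJ)/def2-SVP in the gas phase.

The separated molecules are one possible zero. The minimum at the reactant end of the path is a starting point of its own. Measured from there, the same saddle point carries a barrier of 19.9 kcal/mol in electronic energy above the complex of the two partners at ωB97M-V/def2-TZVP//B3LYP-D3(BJ)/def2-SVP in the gas phase. The two zeros can also be compared with the method that produced the structures. Counted from the complex of the two partners the barrier in electronic energy at B3LYP-D3(BJ)/def2-SVP in the gas phase is 6.7 kcal/mol higher than counted from the separated molecules. Keep basis-set superposition in mind: with a double-zeta basis, partners that sit close use each other's basis functions, so the complex and the saddle point both come out a few kcal/mol too low relative to the separated molecules.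

The method is the next thing to vary. Keeping the structures of the saddle point and of the minima on both sides as B3LYP-D3(BJ)/def2-SVP gave them, the barrier in electronic energy above the separated molecules in the gas phase is 6.4 kcal/mol at B3LYP-D3(BJ)/def2-SVP, 13.8 kcal/mol at B3LYP/6-31G(d), 14.4 kcal/mol at B3LYP-D3(BJ)/def2-TZVP, 8.8 kcal/mol at M06-2X/6-31G(d) and 16.2 kcal/mol at ωB97M-V/def2-TZVP. Three of these numbers can then be set beside the method that produced the structures. In the first comparison, set against B3LYP-D3(BJ)/def2-SVP, B3LYP/6-31G(d)//B3LYP-D3(BJ)/def2-SVP raises the barrier, counted from the separated molecules, by 7.4 kcal/mol, both in electronic energy in the gas phase. In the second, set against B3LYP-D3(BJ)/def2-SVP, B3LYP-D3(BJ)/def2-TZVP//B3LYP-D3(BJ)/def2-SVP raises the barrier, counted from the separated molecules, by 8.0 kcal/mol, both in electronic energy in the gas phase. In the third, set against B3LYP-D3(BJ)/def2-SVP, M06-2X/6-31G(d)//B3LYP-D3(BJ)/def2-SVP raises the barrier, counted from the separated molecules, by 2.3 kcal/mol, both in electronic energy in the gas phase.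

Last comes the medium, treated with four continuum models. One solvent comes first: going from the gas phase to a conductor-like polarizable continuum model of acetonitrile at B3LYP-D3(BJ)/def2-SVP, in electronic energy, moves the barrier, counted from the separated molecules, by 0.8 kcal/mol, which counts as about the same, and going from the gas phase to the SMD (solvation model based on density) continuum model of acetonitrile at B3LYP-D3(BJ)/def2-SVP, in electronic energy, moves the barrier, counted from the separated molecules, by 0.2 kcal/mol, which counts as about the same. Then comes the other: going from the gas phase to a conductor-like polarizable continuum model of toluene at B3LYP-D3(BJ)/def2-SVP, in electronic energy, moves the barrier, counted from the separated molecules, by 0.5 kcal/mol, which counts as about the same, and going from the gas phase to the SMD (solvation model based on density) continuum model of toluene at B3LYP-D3(BJ)/def2-SVP, in electronic energy, moves the barrier, counted from the separated molecules, by 0.1 kcal/mol, which counts as about the same.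

Beyond the saddle point the path runs on to the ring. The step shows a reaction energy of -55.2 kcal/mol in electronic energy between the minima at the two ends of the path at ωB97M-V/def2-TZVP//B3LYP-D3(BJ)/def2-SVP in the gas phase. It also shows a reaction energy of -65.9 kcal/mol in electronic energy between the minima at the two ends of the path at B3LYP-D3(BJ)/def2-SVP in the gas phase.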